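I start with the drawing. The step for the 4-nitrophenyl member is `C[B:2](c1ccc([N+](=O)[O-])cc1)[CH2:9][C:3]#[N:5]>>C[B:2](c1ccc([N+](=O)[O-])cc1)[N:5]=[C:3]=[CH2:9]`. B2 carries a methyl group, the aryl ring and the methylene carbon C9, and C9 carries the cyano group. The partner is `COc1ccc([B:2](C)[CH2:9][C:3]#[N:5])cc1`, the 4-methoxyphenyl member, and it differs only in the group on B2. I place the change there: the ring sits directly on an atom that gains one bond and loses one. B2-N5 forms and B2-C9 breaks.

The forecaster pictured a four-centre transition state with B2 partly bonded to both C9 and N5. It reasoned that nitrogen would already be filling the empty orbital on boron there. The forecaster expected the para-methoxy group to push electron density into that orbital in the reactant. It reasoned that this donation would be worth much less at the transition state. The methoxy group should therefore raise the barrier. The forecaster expected the para-nitro group to make boron a stronger acceptor and to stabilise the transition state. The forecaster concluded that the 4-nitrophenyl member should have the lower barrier. The forecaster reasoned that the single ring between the para position and boron would limit the gap.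

Energies are given in electronic energy at ωB97M-V/def2-TZVP//B3LYP-D3(BJ)/def2-SVP in the gas phase and a barrier is counted from the reactant at its lowest located minimum, unless something else is named. The blind forecast that the 4-nitrophenyl member would have the lower barrier holds: the barrier in electronic energy above the reactant at its lowest located minimum at ωB97M-V/def2-TZVP//B3LYP-D3(BJ)/def2-SVP in the gas phase for the 4-methoxyphenyl member, 28.9 kcal/mol, is higher than that for the 4-nitrophenyl member, 25.0 kcal/mol. On the size of the gap, the blind forecast of 1.5 kcal/mol for the gap by which the 4-nitrophenyl member would lie below the other, both barriers taken in electronic energy above the reactant at its lowest located minimum at ωB97M-V/def2-TZVP//B3LYP-D3(BJ)/def2-SVP in the gas phase, came out 2.4 kcal/mol too small. In the calculation, the barrier in electronic energy above the reactant at its lowest located minimum at ωB97M-V/def2-TZVP//B3LYP-D3(BJ)/def2-SVP in the gas phase of the 4-methoxyphenyl member lies 3.9 kcal/mol above that of the 4-nitrophenyl member.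

Now I look at each transition state. I ask about B2-N5, then about B2-C9, then about the charges on the reacting atoms. Bond orders are Wiberg bond orders in the IAO basis and charges are IAO charges, at B3LYP-D3(BJ)/def2-SVP. At these saddle points, the two members are about the same in the mean share of their change in bond order that the two forming and breaking bonds have made, the charge on B2, the charge on C9, the charge on N5 and the synchronicity, all at the transition state. I note the position on the path too: the transition state is central in both members.

Where does the step end? I compare the two products, and the reaction energy in electronic energy between the reactant and the product, each at its lowest located minimum at ωB97M-V/def2-TZVP//B3LYP-D3(BJ)/def2-SVP in the gas phase for the 4-methoxyphenyl member, 0.7 kcal/mol, is higher than that for the 4-nitrophenyl member, -1.8 kcal/mol.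

My last check is on the barriers, and the barrier in electronic energy above the reactant at its lowest located minimum at B3LYP-D3(BJ)/def2-SVP in the gas phase for the 4-methoxyphenyl member, 29.8 kcal/mol, is higher than that for the 4-nitrophenyl member, 25.4 kcal/mol.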